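Let us start with what stands on the board. The dipole `N#C[C:8]#[N+:2][O-:4]` carries a cyano group on C8, and C8 is joined to N2, which bears the formal positive charge beside the negatively charged O4. The partner `O=C1C=CC(=O)[CH:7]=[C:1]1F` is a six-membered ring with two carbonyl groups. C1 bears the fluorine and C7 a hydrogen, and each of the two has a carbonyl carbon as its ring neighbour. In the product `N#C[C:8]1=[N:2][O:4][C@:1]2(F)C(=O)C=CC(=O)[C@H:7]12` the bond C8-C7 forms and the bond O4-C1 forms, while C8-N2 drops to a double bond and C7-C1 drops to a single bond. The reacting atoms make a ring of five atoms at the transition state.

What would one say of the energies from the drawing alone? The forecaster reasoned that a cyano group on the dipole should raise the climb somewhat when the partner is also short of electrons. It thought that the doubly activated double bond of the quinone should still react readily, so that the climb would come out below that of a simple alkene. For the reaction energy, the forecaster argued that two new sigma bonds are paid for with two pi bonds, so the step should release a good deal of energy. It expected the lost conjugation of the enone part to take some of that away, and it expected the carbon bearing both fluorine and oxygen to give some of it back.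

Now we need an energy, and a convention for it: the level is ωB97M-V/def2-TZVP//B3LYP-D3(BJ)/def2-SVP in the gas phase and the energies are given in electronic energy, unless something else is named; a barrier is counted from the separated molecules. For our saddle point we write down a 13.5 kcal/mol barrier in electronic energy above the separated molecules at ωB97M-V/def2-TZVP//B3LYP-D3(BJ)/def2-SVP in the gas phase. On the height of the climb, the blind forecast of 11.0 kcal/mol for the barrier in electronic energy above the separated molecules at ωB97M-V/def2-TZVP//B3LYP-D3(BJ)/def2-SVP in the gas phase was 2.5 kcal/mol too low. Across the whole step we have a reaction energy of -46.7 kcal/mol in electronic energy between the separate, relaxed molecules of the two sides at ωB97M-V/def2-TZVP//B3LYP-D3(BJ)/def2-SVP in the gas phase. The blind forecast of -32.0 kcal/mol for the reaction energy in electronic energy between the separate, relaxed molecules of the two sides at ωB97M-V/def2-TZVP//B3LYP-D3(BJ)/def2-SVP in the gas phase was 14.7 kcal/mol too high.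

From where do we count? The two partners form a complex on the way in, and starting there we get a 17.0 kcal/mol barrier in electronic energy above the complex of the two partners at ωB97M-V/def2-TZVP//B3LYP-D3(BJ)/def2-SVP in the gas phase. At the level of the geometry itself, counted from the complex of the two partners the barrier in electronic energy at B3LYP-D3(BJ)/def2-SVP in the gas phase is 5.0 kcal/mol higher than counted from the separated molecules. One caution: in a basis of this size each partner borrows the other's basis functions once the two are close, which lowers the complex and the transition state by a few kcal/mol against the separated molecules (basis-set superposition).

Next we keep the geometries and change the level: the barrier in electronic energy above the separated molecules in the gas phase, always with the saddle point and the minima on both sides as optimised at B3LYP-D3(BJ)/def2-SVP, comes to 10.1 kcal/mol at B3LYP-D3(BJ)/def2-SVP, 8.3 kcal/mol at B3LYP-D3(BJ)/6-31G(d), 16.6 kcal/mol at ωB97X-D/def2-TZVP and 13.5 kcal/mol at ωB97M-V/def2-TZVP. Against the geometry's own level, going from B3LYP-D3(BJ)/def2-SVP to B3LYP-D3(BJ)/6-31G(d)//B3LYP-D3(BJ)/def2-SVP, in electronic energy in the gas phase, lowers the barrier, counted from the separated molecules, by 1.8 kcal/mol. In the other direction, going from B3LYP-D3(BJ)/def2-SVP to ωB97X-D/def2-TZVP//B3LYP-D3(BJ)/def2-SVP, in electronic energy in the gas phase, raises the barrier, counted from the separated molecules, by 6.5 kcal/mol.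

The medium comes at the end. For acetonitrile, going from the gas phase to the SMD (solvation model based on density) continuum model of acetonitrile at B3LYP-D3(BJ)/def2-SVP, in electronic energy, moves the barrier, counted from the separated molecules, by 0.4 kcal/mol, which counts as about the same. For toluene, going from the gas phase to the SMD (solvation model based on density) continuum model of toluene at B3LYP-D3(BJ)/def2-SVP, in electronic energy, raises the barrier, counted from the separated molecules, by 1.5 kcal/mol.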